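The bonds in question join a ruthenium hydride to a ketone carbon in this step: `C=C(C)[C@H](CC[C:4](C)=[O:1])CC1=C(C)CCC1=O.[RuH2:6]<-1<-2(<-[C-]#[O+])<-[NH:3](CC[P]1(C(C)C)C(C)C)CC[P]2(C(C)C)C(C)C>>C=C(C)[C@H](CC[C@@H:4](C)[O-:1])CC1=C(C)CCC1=O.[RuH+:6]<-1<-2(<-[C-]#[O+])<-[P](CC[NH:3]2CC[P]1(C(C)C)C(C)C)(C(C)C)C(C)C`. In the drawing C4-H6 forms, and Ru6-H6 breaks. As drawn, the step is a hydride transfer from ruthenium to a carbonyl carbon, which gives an ion pair. In the starting complex Ru6 carries carbon monoxide and an amine pincer with two diisopropylphosphino arms. Behind both energies and geometries stands OrbMol v2, which is a neural network potential. A second hydride sits on Ru6 in the drawing and remains there at the end, and N3 carries H3 on both sides of the step. In the ketone partner, C4 is bonded to O1, to a methyl group and to a chain. That chain ends at a stereocentre bearing an isopropenyl group and a methylene link to a methylcyclopentenone, a five-membered ring with its own ketone. The ring ketone and the isopropenyl group appear unchanged in the final drawing. There, C4 is a new stereocentre carrying the former H6, O1 bears a negative charge, and the metal fragment is a cation.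

The drawing leaves several matters open. Do the ketone and the ruthenium complex begin as separate molecules or as a single assembly? How far has H6 travelled at the top of the barrier, and has H3 begun to engage O1 there? Does H6 part from Ru6 entirely in the final form? What does the passage cost, and where does the step end?

The path opens with the partners together. The two drawn molecules lie together as a single complex at the start. Bond lengths at the start and the end are left out, as too few were checked. Four pairs of values then describe the saddle region. C4-H6 comes to 1.61 Å at the top of the barrier, and at the top of the barrier Ru6-H6 comes to 1.78 Å. At the top of the barrier O1-C4 reads 1.26 Å, and Ru6-N3 stands at 2.18 Å at the top of the barrier. At the top of the barrier O1···H3 is 1.91 Å, and N3-H3 reads 1.03 Å at the top of the barrier. At the top of the barrier the angle Ru6-H6-C4 comes to 146°, and the angle N3-H3-O1 is 149° at the top of the barrier. The path then reaches its final form. The step ends at an ion pair, in which O1 is held by H3 on N3. The drawing omits it, but at the end H6 is still held by Ru6 as well.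

OrbMol v2 imitates ωB97M-V/def2-TZVPD; a small network taught at this level on similar steps corrected the electronic energies. The energies of the path follow. The scale is gas-phase electronic energy, from the first minimum. From the first minimum, the path crosses a saddle point 10.7 kcal/mol above the start. Just one starting arrangement and conformer of the partners was followed. The step ends 7.9 kcal/mol above its start. That same saddle point leaves 2.8 kcal/mol for the reverse step. One barrier of the step, forward or back, is near the error of the method. The electronic energies include no zero-point energy, and a hydrogen moves in this step.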